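Exam question: in the step `O=[C:5]=[CH:9]C(F)(F)F.C[C:8](F)=[C:3]=O>>C[C@@:8]1(F)[C:5](=O)[C@H:9](C(F)(F)F)[C:3]1=O`, which bonds change between which atoms, and what barrier does the step have?

Answer: a trifluoromethyl group and one hydrogen sit on C9, which is joined by a double bond to C5, the central carbon of its ketene. A methyl group and a fluorine sit on C8, which is joined by a double bond to C3, the central carbon of the other ketene. C3 and C5 each also carry an oxygen by a double bond. As drawn, from left to right, this step is a [2+2] cycloaddition of two ketenes to a cyclobutane-1,3-dione. Two bonds form between the molecules. C9-C3 joins the carbon bearing the trifluoromethyl group to a central carbon, and C5-C8 joins the other central carbon to the carbon bearing the fluorine. C9-C5 drops to a single bond, and C8-C3 drops to a single bond. A four-membered ring of carbons closes: C3 and C5 are now ring carbonyl carbons, and C8 and C9, each bound to both of them, are drawn as stereocentres.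

On geometries from B3LYP-D3(BJ)/def2-SVP throughout: electronic energies in the gas phase, with barriers from the separated molecules. From B3LYP/def2-SVP to B3LYP-D3(BJ)/def2-SVP this step's barrier goes from 14.8 kcal/mol to 9.0 kcal/mol: by -5.8 kcal/mol. Of its class 50 steps are computed alike: for them that move has a median of -6.7 kcal/mol, and eight of ten lie between -8.0 kcal/mol and -5.1 kcal/mol: this step lies inside that span. Take the barrier at B3LYP/def2-SVP of a next step computed alike and add the median of its class; the barrier at B3LYP-D3(BJ)/def2-SVP should lie within 1.6 kcal/mol of that: the sum lay that near in eight of ten or more of the steps counted. Taken as it is, this step's barrier at B3LYP/def2-SVP misses the one at B3LYP-D3(BJ)/def2-SVP by 5.8 kcal/mol; the class's median added gives a sum of 8.1 kcal/mol, 0.9 kcal/mol away: within the allowance. This step is itself among the 50 steps counted.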